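`C/[N:9]=[CH:7]/[N-:6][N+:2]#[C:3]c1ccc(Br)cc1`

One bond has to be made, C3-N9, and none has to be broken: `C/[N:9]=[CH:7]/[N-:6][N+:2]#[C:3]c1ccc(Br)cc1>>C[n:9]1[cH:7][n:6][n:2][c:3]1-c1ccc(Br)cc1`. The step drawn here, read from left to right, is a ring closure of an N-imidoyl nitrile imine to a 4H-1,2,4-triazole. The reactant is an open chain of five atoms, N9, C7, N6, N2 and C3, with a formal negative charge on N6 and a formal positive charge on N2. N9 bears a methyl group and is drawn with a double bond to C7. C7 bears one hydrogen and a single bond to N6, which has a single bond to N2. N2 has a triple bond to C3, and C3, the other end of the chain, bears a para-bromophenyl group. The new bond C3-N9 joins the two chain ends and closes a five-membered ring, and the product `C[n:9]1[cH:7][n:6][n:2][c:3]1-c1ccc(Br)cc1` carries no formal charges. C7-N9 drops to a single bond, N6-C7 rises to a double bond, and C3-N2 drops from a triple to a double bond in a Kekulé drawing. N9 is now a ring nitrogen bound to C3, C7 and its methyl group, and C3 is a ring carbon bound to N2, N9 and the aryl group. B3LYP-D3(BJ)/def2-SVP for energies, geometries and harmonic frequencies alike, an ideal gas at 298.15 K and 1 atm; in this class one molecule passes through the saddle point, and barriers count from the reactant at its lowest located minimum. A Gibbs free energy of activation adds to the electronic barrier the changes in zero-point energy, thermal enthalpy and, times minus the temperature, entropy. This step's barrier is 6.0 kcal/mol in electronic energy and 6.6 kcal/mol in free energy: a correction of +0.6 kcal/mol. By itself the entropy term is +1.6 kcal/mol: on one molecule's way to the saddle point, translation and nearly all rotation stay as they were. With 65 of the class's steps counted the median correction is +0.6 kcal/mol; four in five range from 0.0 kcal/mol to +1.2 kcal/mol; the step told here lies inside that range. With only the electronic barrier of a further step in hand: add 0.6 kcal/mol, keep 0.6 kcal/mol as margin; at least four of five counted steps lay inside. Here: 6.6 kcal/mol by the sum, 6.6 kcal/mol by the calculation: 0.0 kcal/mol apart, inside the margin.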